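What barrier, what lengths of the two breaking bonds and what kind of transition state belong to the step `CC(=O)c1ccc[c:1]2c1[c:8]([C:4](=[O:10])[O-:6])[n:9][o:7]2>>CC(=O)c1ccc[c:1]([O-:7])c1[C:8]#[N:9].[C:4](=[O:10])=[O:6]`?

The forecaster thought that the carboxylate carbon C4 would detach from the ring carbon C8 and that the electron pair left on C8 would push into the carbon-nitrogen bond. It reasoned that this push would expel the ring oxygen by cleaving N9-O7.

As drawn, from left to right, this step is a Kemp decarboxylation, in which a 1,2-benzisoxazole-3-carboxylate loses carbon dioxide in one step as the N-O bond breaks.

In the reactant `CC(=O)c1ccc[c:1]2c1[c:8]([C:4](=[O:10])[O-:6])[n:9][o:7]2` the formal negative charge stands on O6, C4 is bonded to C8, C8 to N9, N9 to O7 and O7 to C1. An acetyl group stands on the six-membered ring, on the carbon next to the fusion atom that is bonded to C8. In the products `CC(=O)c1ccc[c:1]([O-:7])c1[C:8]#[N:9]` and `[C:4](=[O:10])=[O:6]`, C8 and N9 make up the cyano group, O7 bears the negative charge on C1, and C4 has left with O6 and O10. As drawn, two bonds break, C4-C8 and N9-O7.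

The forecaster reasoned that the negative charge would move from the carboxylate oxygens onto O7. It expected the phenolate formed there to be stabilised by the ring and by the neighbouring cyano group. It concluded that the step would be strongly downhill. The forecaster argued that the carboxylate would be poorly solvated in the medium and that this should keep the barrier down. The acetyl group was thought to twist the carboxylate out of the ring plane and to raise its ground-state energy. The forecaster reasoned that the same group would withdraw electron density and would help accept the developing negative charge. It expected both effects to lower the barrier.

For the geometry, the forecaster argued that loss of carbon dioxide would drive the step. It expected C4-C8 to have lengthened the most at the saddle point. It expected N9-O7 to be only partially stretched there, because the triple bond and the phenolate would form as the electron pair relays through. It concluded that the transition state would be central.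

Now the calculation. The computed saddle point has a single imaginary frequency of 454i cm-1. The path has a single stage.

The height of the step comes next. Energies are given in electronic energy with zero-point energy at ωB97M-V/def2-TZVP//B3LYP-D3(BJ)/ma-def2-SVP (with p functions on hydrogen) in a conductor-like polarizable continuum model of acetonitrile, unless something else is named, and a barrier is counted from the reactant at its lowest located minimum; the geometries were optimised in that medium too. For the climb from `CC(=O)c1cccc2onc(C(=O)[O-])c12` to the saddle point, the calculation gives a 26.2 kcal/mol barrier in electronic energy with zero-point energy above the reactant at its lowest located minimum at ωB97M-V/def2-TZVP//B3LYP-D3(BJ)/ma-def2-SVP (with p functions on hydrogen) in a conductor-like polarizable continuum model of acetonitrile. The blind forecast of 19.0 kcal/mol for the barrier in electronic energy with zero-point energy above the reactant at its lowest located minimum at ωB97M-V/def2-TZVP//B3LYP-D3(BJ)/ma-def2-SVP (with p functions on hydrogen) in a conductor-like polarizable continuum model of acetonitrile was 7.2 kcal/mol too low. For the whole step, with `CC(=O)c1cccc2onc(C(=O)[O-])c12` on one side and `CC(=O)c1cccc([O-])c1C#N` with `O=C=O` on the other, the computed result is a reaction energy of -25.2 kcal/mol in electronic energy with zero-point energy between the separate, relaxed molecules of the two sides at ωB97M-V/def2-TZVP//B3LYP-D3(BJ)/ma-def2-SVP (with p functions on hydrogen) in a conductor-like polarizable continuum model of acetonitrile.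

Now the lengths. The optimised structures have C4-C8 measuring 1.53 Å at the reactant end of the path and C4-C8 measuring 1.89 Å at the transition state. The forecast of 2.00 Å for C4-C8 was 0.11 Å too long, which counts as a hit. The ring bond shows N9-O7 measuring 1.41 Å at the reactant end of the path and N9-O7 measuring 2.04 Å at the transition state. The forecast of 1.68 Å for N9-O7 was 0.36 Å too short. The guess that C4-C8 would have lengthened the most does not hold: N9-O7 has lengthened more. The motion across the saddle point involves these same two bonds. Of the stretching of the two breaking bonds in the imaginary mode, C4-C8 makes up 53%.

Bonding at the saddle point is the remaining question. By bond order is meant the Wiberg bond order in the IAO basis, by charge the IAO charge, at B3LYP-D3(BJ)/ma-def2-SVP (with p functions on hydrogen). The two breaking bonds show a C4-C8 bond order of 0.45 at the transition state and an N9-O7 bond order of 0.39. The leaving carbon dioxide has an O6-C4 bond order of 1.70 and a C4-O10 bond order of 1.67. In the opening ring the structure has a C8-N9 bond order of 2.14 and an O7-C1 bond order of 1.34.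

Charges belong beside these figures. The ring oxygen appears as O7 with a charge of -0.21 e at the reactant end of the path and O7 with a charge of -0.50 e at the transition state. Its neighbour appears as N9 with a charge of -0.16 e at the reactant end of the path and N9 with a charge of -0.21 e at the transition state. The carbon of the leaving group appears as C4 with a charge of 0.51 e at the reactant end of the path and C4 with a charge of 0.59 e at the transition state.

How far have the two bonds come? C4-C8 stands at 51% of its change in bond order, and N9-O7 stands at 63% of its change in bond order. On average the two breaking bonds stand at 57% of their change in bond order. The blind forecast that the transition state would be central holds: the saddle point is central.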